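`COC(=O)C[C@:6]1([C:9](C)=O)[CH:5]=[CH:8][CH:4]=[CH:7]1>>COC(=O)C[C:6]1=[CH:7][CH:4]=[CH:8][C@@H:5]1[C:9](C)=O`

`C[C:9](=O)[C@@:6]1(C)[CH:5]=[CH:8][CH:4]=[CH:7]1>>C[C:9](=O)[C@@H:5]1[C:6](C)=[CH:7][CH:4]=[CH:8]1`

Each of the two reactions drawn here, read from left to right, is a [1,5]-sigmatropic shift of an acyl group around a cyclopentadiene ring.

Same in both reactions: the skeleton. Each reactant is a five-membered carbon ring, C4 to C8, with two ring double bonds, C5-C8 and C4-C7, and a saturated ring carbon, C6, that carries two substituents. One substituent on C6 is an acetyl group, attached through its carbonyl carbon C9. In both reactions the new bond C9-C5 forms and C9-C6 breaks, so the acetyl group passes from C6 to the neighbouring ring carbon C5, which keeps its hydrogen. Within the ring, C6-C7 and C8-C4 rise to double bonds, and C5-C8 and C4-C7 drop to single bonds. The one group that is changed is the second substituent on C6. In the (methoxycarbonyl)methyl member it is a methylene carrying a methyl ester; in the methyl member it is a plain methyl. Either way it stands directly on a reacting atom, C6, the atom that gives up its bond to C9, and it stays bonded there. Each product is again a cyclopentadiene, now with the acetyl group and a hydrogen on the saturated carbon C5, and with the changed group on C6, one end of the new C6-C7 double bond.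

The numbers compared are electronic energies in the gas phase; either member's barrier starts from the reactant at its lowest located minimum; gaps of 1.0 kcal/mol or less are left uncalled; both levels use one set of geometries, optimised at B3LYP-D3(BJ)/def2-SVP.

At B3LYP-D3(BJ)/def2-SVP the calculation gives 20.3 kcal/mol for the (methoxycarbonyl)methyl member and 19.1 kcal/mol for the methyl member: the two lie 1.2 kcal/mol apart, and the methyl member has the lower barrier.

At B3LYP-D3(BJ)/def2-TZVP the barrier is 20.6 kcal/mol for the (methoxycarbonyl)methyl member and 19.4 kcal/mol for the methyl member, a gap of 1.2 kcal/mol with the methyl member as the lower.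

The change from B3LYP-D3(BJ)/def2-SVP to B3LYP-D3(BJ)/def2-TZVP moves the (methoxycarbonyl)methyl member's barrier by +0.3 kcal/mol and the methyl member's by +0.3 kcal/mol; the gap, the methyl member's barrier less the (methoxycarbonyl)methyl member's, stays at -1.2 kcal/mol: unchanged to the tenth.

Among 155 counted pairs that 129 reactions of the class form, a gap moves by 0.2 kcal/mol in the median where a barrier moves by 0.4 kcal/mol (sizes alone), and by 0.5 kcal/mol or less in eight pairs of ten; the order that is called at B3LYP-D3(BJ)/def2-SVP, in 65 pairs, stands at B3LYP-D3(BJ)/def2-TZVP in 61, is turned round in none and is too close to call in 4; this pair is one of those counted.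

As for a further pair of this class, the gap at B3LYP-D3(BJ)/def2-SVP stands for the gap at B3LYP-D3(BJ)/def2-TZVP, give or take 0.5 kcal/mol in eight cases of ten; the barriers themselves move at least twice as far: 0.4 kcal/mol in the median against 0.2 kcal/mol; how true either level is lies outside these numbers.

Worked on this pair: a move of 0.0 kcal/mol, within the allowance of 0.5 kcal/mol; the methyl member has the lower barrier at B3LYP-D3(BJ)/def2-SVP and at B3LYP-D3(BJ)/def2-TZVP alike: the order holds.

How often such an estimate holds was counted on some computed cases of the class; for further cases it may hold less often.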